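Which bonds have to be made and broken in `C[C:6](Br)=[CH2:7].FC(F)(F)[C:9](=[O:10])[O:3][OH:2]>>C[C@@:6]1(Br)[CH2:7][O:2]1.FC(F)(F)[C:9]([OH:10])=[O:3]`?

As drawn, from left to right, this step is an epoxidation of an alkene by a peracid (the Prilezhaev reaction).

Three bonds form: C7-O2, C6-O2 and H2-O10. Two break: O2-H2 and O2-O3. Start with the left side. The alkene `[CH2:7]=[C:6](C)Br` has its double bond between C6 and C7; C6 bears a methyl group and a bromine atom, and C7 is a methylene end with two hydrogens. The peracid `[O:10]=[C:9]([O:3][OH:2])C(F)(F)F` has C9 bonded to a trifluoromethyl group, to O10 by a double bond and to O3 by a single bond; O3 is bonded to O2, and O2 bears H2.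

On the right, O2 has left O3 and is bonded to both C6 and C7, and C7-C6 drops to a single bond. The product `C[C@@:6]1(Br)[CH2:7][O:2]1` is an epoxide, a ring of three atoms. C6 there carries four different groups, namely methyl, bromine, C7 and O2, and the drawing fixes its configuration. H2 passes from O2 to O10. O3-C9 rises to a double bond and C9-O10 drops to a single bond. The other product, `[O:3]=[C:9]([OH:10])C(F)(F)F`, is trifluoroacetic acid, a carboxylic acid in which O10 bears the former H2 and O3 is the carbonyl oxygen.

One set of geometries, optimised at B3LYP-D3(BJ)/def2-SVP, serves both levels; a reaction energy is the difference between the separate, relaxed molecules of the two sides; the energies are electronic, in the gas phase. From M06-2X/def2-TZVP to ωB97M-V/def2-TZVP this step's reaction energy goes from -56.3 kcal/mol to -53.3 kcal/mol: a shift of +3.0 kcal/mol. Over 503 counted steps of this class, the median shift is +3.1 kcal/mol, with eight of ten between +2.5 kcal/mol and +3.8 kcal/mol; this step, one of those counted, lies inside that span. As to a further step of the class, the class's rule gives that step's reaction energy at ωB97M-V/def2-TZVP as the one at M06-2X/def2-TZVP plus 3.1 kcal/mol; 0.7 kcal/mol is the margin, that span's farthest reach from its median; that margin is on the change of level alone. For this step the rule yields -56.3 kcal/mol plus 3.1 kcal/mol, that is -53.2 kcal/mol, against -53.3 kcal/mol at ωB97M-V/def2-TZVP; the two values lie 0.1 kcal/mol apart, inside the margin.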